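`COC[C:1](COC)=[S+:5][O-:2].FC(F)(F)[C:9]#[CH:8]`

Two methoxymethyl groups sit on C1, the carbon joined by a double bond to S5, and S5 in turn bears O2. As drawn, S5 carries a formal positive charge and O2 a formal negative charge, so the chain of C1, S5 and O2 ends in a carbon on one side and an oxygen on the other. The second partner is a terminal alkyne: C9 bears the trifluoromethyl group, and C8 bears the hydrogen. The reaction as drawn is `COC[C:1](COC)=[S+:5][O-:2].FC(F)(F)[C:9]#[CH:8]>>COC[C:1]1(COC)[S:5][O:2][C:9](C(F)(F)F)=[CH:8]1`. Which end of the chain meets which alkyne carbon? In the product, C1 is bonded to C8, the carbon with the hydrogen, and O2 is bonded to C9, the carbon with the trifluoromethyl group. Each end of the chain takes one end of the triple bond, and the product `COC[C:1]1(COC)[CH:8]=[C:9](C(F)(F)F)[O:2][S:5]1` has a ring of five atoms: C1, S5, O2, C9 and C8. Two bonds form, C1-C8 and O2-C9, and they form in the same step; at the saddle point the reacting atoms make up a ring of five atoms. C1-S5 drops to a single bond, so C1 ends with four single bonds: to S5, to C8 and to the two methoxymethyl groups. The triple bond C8-C9 becomes the one double bond of the ring. S5 keeps its two neighbours, C1 and O2, and the formal charges of the reactant are absent from the product as drawn. The link between S5 and O2 is drawn single on both sides.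

No structure was relaxed in a solvent: each number there rests on single points at the gas-phase geometries and is set against the gas phase; energies are electronic, at B3LYP-D3(BJ)/def2-SVP, the barrier counted from the complex of the two partners; 0.5 kcal/mol or less counts as about the same. In the calculation, the addition of C1 and O2 across C8-C9 has a barrier of 13.4 kcal/mol in the gas phase. The trifluoromethyl group stays on C9 in the product as drawn. The conductor-like model raises the barrier by 1.6 kcal/mol in acetonitrile and raises it by 0.9 kcal/mol in toluene. Both methoxymethyl groups stay on C1 in the product as drawn. SMD raises the barrier by 0.9 kcal/mol in acetonitrile and raises it by 0.3 kcal/mol in toluene: the second counts as about the same as in the gas phase. The hydrogen stays on C8 in the product as drawn. The two continuum models part most for acetonitrile: SMD gives a barrier 0.7 kcal/mol lower than the conductor-like model. O2 is the ring atom that joins S5 to C9. The charges are IAO charges. The labelled atoms are C1, which carries the two methoxymethyl groups, S5 and O2 of the chain, and the alkyne carbons C8 and C9; at them C1-C8 and O2-C9 form, C1-S5 drops to a single bond, the triple bond C8-C9 becomes a double bond, and S5-O2 is drawn single on both sides. Signs aside, the labelled atoms bear 0.36 e less charge at the transition state than at the reactant end of the path. Take 100 steps computed alike whose labelled atoms bear over 0.10 e less charge, signs aside, at the transition state: acetonitrile in the conductor-like model lowers the barrier in 31 of them, leaves it about the same in 37 and raises it in 32; this step is among the 32 with the higher barrier; in SMD acetonitrile raises this step's barrier. The def2-SVP basis is too small for the bonds of oxidised sulfur. This step's gas-phase barrier is better taken from ωB97M-V/def2-TZVP, which on the same geometries gives 20.6 kcal/mol.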